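The problem as set concerns the fragmentation `C[CH:8](C)[C@:4](C)(N)[OH:5]>>C[C:4](N)=[O:5].C[CH2:8]C`, in which `CC(C)[C@](C)(N)O` gives `CC(N)=O` and `CCC`. How high is the barrier, and where does the transition state stand between the two sides? The convention is this: unless something else is named, an energy here is an electronic energy at B3LYP-D3/TZVP in the gas phase, and a barrier is counted from the reactant as the data set optimised it on its own. The RGD1 data set gives the energies, at B3LYP-D3/TZVP; ours, on the set's geometries, are the bond orders and charges, at B3LYP-D3(BJ)/def2-SVP; the set assigned the saddle point to this reaction with a trained classifier, and it reports no path followed from it at a DFT level.

The solution begins with the drawn structures. In the reactant, C4 carries a methyl group, an amino group, the hydroxyl oxygen O5 and the isopropyl carbon C8, and H5 is bonded to O5. In the products, the former H5 is bonded to C8 in the alkane, and C4 and O5 share a double bond in the amide. Three bonds are therefore made or unmade: C8-H5 forms, O5-H5 breaks, and C4-C8 breaks. The bond C4-O5 rises to a double bond. The four atoms O5, C4, C8 and H5 make up a ring of four at the saddle point.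

What height would one assign from the structures alone? The forecaster reasoned that a hydrogen shift within a four-membered ring, coupled to cleavage of a carbon-carbon bond, would have poor overlap and should be intrinsically expensive. The forecaster argued that the nitrogen lone pair would delocalise into the forming carbonyl group, so that the transition state should borrow part of the stability of the amide. It reasoned that this relief, with a small further contribution expected from the methyl group on C4, would bring the cost down somewhat. For this case the calculation gives a barrier in electronic energy at B3LYP-D3/TZVP in the gas phase (above the reactant as the data set optimised it on its own) that comes to 71.7 kcal/mol. On the height: the blind forecast of 68.0 kcal/mol for the barrier in electronic energy at B3LYP-D3/TZVP in the gas phase (above the reactant as the data set optimised it on its own) was 3.7 kcal/mol too low.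

The two sides are then set against each other. The calculation gives a reaction energy in electronic energy at B3LYP-D3/TZVP in the gas phase (between the molecules of the two sides, each as the data set optimised it on its own) that comes to -9.0 kcal/mol. For the back reaction it gives a reverse barrier in electronic energy at B3LYP-D3/TZVP in the gas phase (above the separate products, each as the data set optimised it on its own) that comes to 80.7 kcal/mol.

The next question is the geometry of the four-membered ring. The forecaster expected the carbon-carbon bond to be substantially but not completely broken. The forecaster pictured the hydrogen roughly between its two partners, closer to oxygen than to carbon, so that the forming contact to C8 would stand above a normal bond length. The saddle point shows C8-H5 at 1.53 Å and O5-H5 at 1.18 Å and C4-C8 at 2.33 Å at the transition state. On the forming bond: the forecast of 1.45 Å for C8-H5 was 0.08 Å too short, which counts as a hit. On the breaking carbon-carbon bond: the forecast of 2.15 Å for C4-C8 was 0.18 Å too short.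

How far has each bond changed in this one picture? A note on definitions is needed here: bond orders are Wiberg bond orders in the IAO basis and charges are IAO charges, at B3LYP-D3(BJ)/def2-SVP on the data set's geometries. On the carbon-carbon bond and the forming bond: C4-C8 has made 71% of its change in bond order at the transition state, and C8-H5 has made 29% of its change in bond order. For the hydroxyl bond, O5-H5 has made 50% of its change in bond order. C4-C8 is further along than C8-H5 at the transition state, and C4-C8 is further along than O5-H5 at the transition state. The carbonyl bond in the making shows a C4-O5 bond order of 1.12 at the transition state.

The charges describe how the ring is polarised. The calculation places C4 with a charge of 0.46 e and C8 with a charge of -0.37 e. The transferring hydrogen and its oxygen appear as H5 with a charge of 0.32 e and O5 with a charge of -0.60 e.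

What remains is the position of the saddle point. On average the three forming and breaking bonds stand at 50% of their change in bond order, and the saddle point is central.

Answer: a barrier of 71.7 kcal/mol in electronic energy at B3LYP-D3/TZVP in the gas phase (above the reactant as the data set optimised it on its own); a central transition state.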